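How high is the barrier of this step, when one saddle point can be quoted as several different numbers?

Start with the drawing: `C[Se@@:5](=[O:4])[CH2:6]/[CH:9]=[CH:3]/c1ccc(Cl)cc1>>C[Se:5][O:4][C@@H:3](c1ccc(Cl)cc1)[CH:9]=[CH2:6]`. On the left, Se5 carries a methyl group and O4, and it is tied to the methylene carbon C6. C6 is joined to C9, and C9 is double-bonded to C3, which bears the para-chlorophenyl ring. On the right, C3 bears that ring and O4, Se5 keeps its methyl group, and C6 is the terminal carbon of a vinyl group on C3. Reading the two sides, C3-O4 forms and C6-Se5 breaks. C9-C6 rises to a double bond, C3-C9 drops to a single bond, and Se5-O4 drops to a single bond. At the transition state the reacting atoms form a ring of five atoms. The step drawn here, read from left to right, is a [2,3]-sigmatropic rearrangement of an allylic sulfoxide or selenoxide (the Mislow-Evans type).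

From these structures the forecaster reasoned that a polarized selenium-oxygen bond and a weak selenium-carbon bond should keep the barrier down. The ring on C3 should also help somewhat, since it was expected to stabilize partial positive character at that carbon. The forecaster expected the step to release energy, since a strong carbon-oxygen bond would replace a weak selenium-carbon bond. The forecaster expected the lost conjugation between alkene and ring to trim that gain.

One convention serves from here on: unless something else is named, an energy here is an electronic energy at ωB97M-V/def2-TZVP on geometries from B3LYP-D3(BJ)/def2-SVP in the gas phase and a barrier is counted from the reactant at its lowest located minimum. The saddle point stands at a barrier of 16.3 kcal/mol at ωB97M-V/def2-TZVP//B3LYP-D3(BJ)/def2-SVP in the gas phase, in electronic energy, above the reactant at its lowest located minimum. The blind forecast of 17.0 kcal/mol for the barrier in electronic energy above the reactant at its lowest located minimum at ωB97M-V/def2-TZVP//B3LYP-D3(BJ)/def2-SVP in the gas phase lies 0.7 kcal/mol over the calculated value and counts as a hit.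

Zero-point energy comes next, and the calculation arrives at a barrier of 15.8 kcal/mol at ωB97M-V/def2-TZVP//B3LYP-D3(BJ)/def2-SVP in the gas phase, in electronic energy with zero-point energy, above the reactant at its lowest located minimum. Enthalpy brings a barrier of 15.4 kcal/mol at ωB97M-V/def2-TZVP//B3LYP-D3(BJ)/def2-SVP in the gas phase, in enthalpy, above the reactant at its lowest located minimum. The free energy of activation is the free-energy difference between the saddle point and the reactant, the quantity that fixes the rate of a step. Free energy itself comes to a barrier of 16.3 kcal/mol at ωB97M-V/def2-TZVP//B3LYP-D3(BJ)/def2-SVP in the gas phase, in free energy (harmonic, 1 atm), above the reactant at its lowest located minimum. Changing the standard state gives a barrier of 16.3 kcal/mol at ωB97M-V/def2-TZVP//B3LYP-D3(BJ)/def2-SVP in the gas phase, in free energy (harmonic, 1 M), above the reactant at its lowest located minimum. The low modes are the next setting, with a barrier of 16.1 kcal/mol at ωB97M-V/def2-TZVP//B3LYP-D3(BJ)/def2-SVP in the gas phase, in free energy (low modes after Grimme, 1 atm), above the reactant at its lowest located minimum. Its partner at the other standard state is a barrier of 16.1 kcal/mol at ωB97M-V/def2-TZVP//B3LYP-D3(BJ)/def2-SVP in the gas phase, in free energy (low modes after Grimme, 1 M), above the reactant at its lowest located minimum.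

Now hold the structures fixed and vary the method. Keeping the structures of the saddle point and of the minima on both sides as B3LYP-D3(BJ)/def2-SVP gave them, the barrier in electronic energy above the reactant at its lowest located minimum in the gas phase is 8.2 kcal/mol at B3LYP-D3(BJ)/def2-SVP, 11.6 kcal/mol at PBE0-D3(BJ)/def2-SVP, 15.0 kcal/mol at ωB97X-D/def2-SVP and 16.3 kcal/mol at ωB97M-V/def2-TZVP. Against the level of the geometries, going from B3LYP-D3(BJ)/def2-SVP to PBE0-D3(BJ)/def2-SVP//B3LYP-D3(BJ)/def2-SVP, in electronic energy in the gas phase, raises the barrier, counted from the reactant at its lowest located minimum, by 3.4 kcal/mol. Likewise, going from B3LYP-D3(BJ)/def2-SVP to ωB97X-D/def2-SVP//B3LYP-D3(BJ)/def2-SVP, in electronic energy in the gas phase, raises the barrier, counted from the reactant at its lowest located minimum, by 6.8 kcal/mol.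

Solvent comes last, beginning with toluene: at B3LYP-D3(BJ)/def2-SVP, in electronic energy, a conductor-like polarizable continuum model of toluene in place of the gas phase raises the barrier, counted from the reactant at its lowest located minimum, by 1.7 kcal/mol. Alongside it, at B3LYP-D3(BJ)/def2-SVP, in electronic energy, the SMD (solvation model based on density) continuum model of toluene in place of the gas phase raises the barrier, counted from the reactant at its lowest located minimum, by 1.9 kcal/mol. Turning to acetonitrile, at B3LYP-D3(BJ)/def2-SVP, in electronic energy, a conductor-like polarizable continuum model of acetonitrile in place of the gas phase raises the barrier, counted from the reactant at its lowest located minimum, by 3.2 kcal/mol. Beside that, at B3LYP-D3(BJ)/def2-SVP, in electronic energy, the SMD (solvation model based on density) continuum model of acetonitrile in place of the gas phase raises the barrier, counted from the reactant at its lowest located minimum, by 3.6 kcal/mol.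

The step ends with a -12.4 kcal/mol reaction energy at ωB97M-V/def2-TZVP//B3LYP-D3(BJ)/def2-SVP in the gas phase, in electronic energy, between the minima at the two ends of the path. The second count comes to a -12.4 kcal/mol reaction energy at ωB97M-V/def2-TZVP//B3LYP-D3(BJ)/def2-SVP in the gas phase, in electronic energy, between the reactant and the product, each at its lowest located minimum. The geometry's own level reports a -13.7 kcal/mol reaction energy at B3LYP-D3(BJ)/def2-SVP in the gas phase, in electronic energy, between the minima at the two ends of the path. The blind forecast of -14.0 kcal/mol for the reaction energy in electronic energy between the reactant and the product, each at its lowest located minimum at ωB97M-V/def2-TZVP//B3LYP-D3(BJ)/def2-SVP in the gas phase lies 1.6 kcal/mol under the calculated value and counts as a hit.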